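First thought on seeing `CC(C)(O)C1[C-]=[NH+]C=C1`: the forecaster pictured a shift of a saturated carbon group to the neighbouring ring atom. Before retelling the rest, I write down what the drawings alone give me.

The labelled reaction is `C[C:9](C)(O)[CH:1]1[C-:8]=[NH+:4]C=[CH:5]1>>C[C:9](C)(O)[c:8]1[nH:4]c[cH:5][cH:1]1`. C9 is the carbon that bears two methyl groups and a hydroxyl group. In the reactant it hangs on C1, a ring carbon with one hydrogen. Next to C1 in the five-membered ring stands C8, drawn with a formal negative charge, and next to C8 stands N4, drawn with a hydrogen and a formal positive charge. In the product `C[C:9](C)(O)[c:8]1[cH:1][cH:5]c[nH:4]1` the same group hangs on C8, and no formal charges are drawn. The bookkeeping is short: C9-C8 forms and C9-C1 breaks. The reacting atoms C1, C8 and C9 make a ring of three atoms at the saddle point.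

Now the forecast. The forecaster reasoned that C8 should accept a migrating group readily, much as a carbene centre would. It pictured C9 sliding across with its bonding pair through a three-centre arrangement. The forecaster argued that the product ring and the disappearance of the charge separation should make the step release a great deal of energy. It reasoned that the saddle point should therefore be early. The forecaster thought that the tertiary carbon and the lone pairs of the hydroxyl group would steady any positive character on C9 in the bridged arrangement. The old bond was expected to be stretched only somewhat beyond a normal single bond, while the new bond was expected to be still long, so that C9 would bridge unevenly. The climb was expected to be low but not negligible.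

Next, the geometry from the calculation. The old bond starts from a C9-C1 distance of 1.56 Å at the reactant end of the path, and the new one ends as a C9-C8 distance of 1.51 Å at the product end of the path. The saddle point has C9-C8 at 2.25 Å and C9-C1 at 2.20 Å at the transition state, with a single imaginary frequency of 353i cm-1. In that mode C9-C1 makes up 62% of the stretching of the two forming and breaking bonds in the imaginary mode.

A note on conventions before any bond order: the charges are IAO charges and the bond orders are of Wiberg's kind, in the IAO basis, at B3LYP-D3(BJ)/def2-SVP. The calculation gives C9-C1 with a bond order of 0.37 at the transition state and C9-C8 with a bond order of 0.29. As for progress, C9-C1 has covered 61% of the way to its product bond order, and C9-C8 has covered 28% of the way to its product bond order. For the pair, on average the two forming and breaking bonds stand at 45% of their change in bond order. For the migrating carbon the calculation gives a charge of 0.26 e on C9 at the reactant end of the path and then a charge of 0.32 e on C9 at the transition state. For the receiving carbon it gives a charge of -0.21 e on C8 at the reactant end of the path and then a charge of -0.30 e on C8 at the transition state.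

Now the energies, and the convention for them: the level is M06-2X/def2-TZVP//B3LYP-D3(BJ)/def2-SVP in the gas phase and the energies are given in electronic energy, unless something else is named; a barrier is counted from the minimum at the reactant end of the path. Across the levels, the same saddle point gives a barrier in electronic energy above the minimum at the reactant end of the path in the gas phase of 28.6 kcal/mol at B3LYP-D3(BJ)/def2-SVP, 32.8 kcal/mol at ωB97M-V/def2-TZVP and 30.8 kcal/mol at M06-2X/def2-TZVP. For the whole step the calculation gives a reaction energy of -54.3 kcal/mol in electronic energy between the minima at the two ends of the path at M06-2X/def2-TZVP//B3LYP-D3(BJ)/def2-SVP in the gas phase.

Item by item, for my later self. On the new bond: the blind forecast of 2.10 Å for C9-C8 at the transition state came out 0.15 Å too short, which counts as a hit. On the old bond: the forecast of 1.80 Å for C9-C1 came out 0.40 Å too short. On the place of the saddle point: the blind forecast that the transition state would be early does not hold: the saddle point is central. On the climb: the blind forecast of 12.0 kcal/mol for the barrier in electronic energy above the minimum at the reactant end of the path at M06-2X/def2-TZVP//B3LYP-D3(BJ)/def2-SVP in the gas phase came out 18.8 kcal/mol too low.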